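The cyclobutyl member: `O=[C:2]([CH:7]=[N+:4]=[N-:3])[CH2:8]CC1CCC1>>[N:3]#[N:4].O=[C:2]=[CH:7][CH2:8]CC1CCC1`

The 3-cyanophenyl member: `N#Cc1cccc(C[CH2:8][C:2](=O)[CH:7]=[N+:4]=[N-:3])c1>>N#Cc1cccc(C[CH2:8][CH:7]=[C:2]=O)c1.[N:4]#[N:3]`

Each of the two reactions drawn here, read from left to right, is a Wolff rearrangement.

One thing separates the two structures: the group at the end of the chain. Everything else in the drawings is shared. Each molecule is a diazo ketone. C2 is the carbonyl carbon, and its two carbon neighbours are C7 and C8. C7 is the diazo carbon: it has one hydrogen and is joined to N4, which bears the formal plus charge, and N4 is joined to the terminal N3, which bears the formal minus charge. C8 is a methylene carbon on the other side of C2. From C8 the chain runs to one other methylene, and that methylene carries the changed group.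

For both members, C8-C7 forms, C8-C2 breaks and C7-N4 breaks: C8 moves from C2 over to C7, and the nitrogen pair leaves. C2-C7 rises to a double bond, and N3-N4 to a triple bond.

The changed group sits on none of the reacting atoms and next to none of them: one methylene lies between it and C8. In the cyclobutyl member it is a four-membered carbon ring, bonded through one ring carbon. In the 3-cyanophenyl member it is a benzene ring, bonded through one ring carbon, with the cyano group on the ring carbon meta to that attachment.

The products are dinitrogen, from N3 and N4, and a ketene: C8 on C7, C7 double-bonded to C2, and C2 double-bonded to oxygen.

A gap is called only where it is larger than 1.0 kcal/mol; each structure is optimised at B3LYP-D3(BJ)/def2-SVP, and the harmonic frequencies are computed on it at the same level; a barrier means, for both members, the height above the reactant at its lowest located minimum; the barriers are given at B3LYP-D3(BJ)/def2-SVP, in the gas phase, all of them; the free energies are for 298.15 K, each molecule taken as an ideal gas at 1 atm.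

The barriers in electronic energy are 43.6 kcal/mol for the cyclobutyl member and 44.2 kcal/mol for the 3-cyanophenyl member; the gap, 0.6 kcal/mol, is too close to call.

In free energy one finds a barrier of 38.8 kcal/mol for the cyclobutyl member and of 40.2 kcal/mol for the 3-cyanophenyl member; the gap is 1.4 kcal/mol, and the lower barrier is the cyclobutyl member's.

From electronic energy to free energy the cyclobutyl member's barrier moves by -4.8 kcal/mol and the 3-cyanophenyl member's by -4.0 kcal/mol; with its sign, as the 3-cyanophenyl member's barrier less the cyclobutyl member's, the gap reads +0.6 kcal/mol and then +1.4 kcal/mol: a move of 0.8 kcal/mol.

Among 65 counted pairs that 69 reactions of the class form, barriers move by 5.0 kcal/mol in the median, gaps by 1.0 kcal/mol, each taken without its sign; in eight of ten pairs the gap moves by 1.9 kcal/mol at most; of the 24 pairs whose gap is called in electronic energy, the order in free energy is the same in 16, the reverse in 1 and too close to call in 7; this pair is among those counted.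

As for a further pair of this class, the gap in electronic energy stands for the gap in free energy, give or take 1.9 kcal/mol in eight cases of ten; a single barrier is another matter: its median move, 5.0 kcal/mol, is at least twice the gap's, 1.0 kcal/mol; these numbers are on the change of the kind of energy alone, not on how true the harmonic treatment is.

For this pair the gap's move is 0.8 kcal/mol: within the 1.9 kcal/mol that covers eight cases of ten; and an order that cannot be called in electronic energy is called in free energy: the lower barrier is the cyclobutyl member's.

How often such an estimate holds was counted on some computed cases of the class; for further cases it may hold less often.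

On the same geometries the more reliable ωB97M-V/def2-TZVP gives electronic barriers of 33.4 kcal/mol for the cyclobutyl member and 35.1 kcal/mol for the 3-cyanophenyl member. By those values the cyclobutyl member has the lower barrier.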